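The reactant `C/[C:2]([N:8]=[O:6])=[N:4]\O` is a short chain built around one carbon, C2. C2 bears a methyl group, it is joined by a single bond to the nitroso nitrogen N8, and it is joined by a double bond to the oxime nitrogen N4. N8 carries the oxygen O6 through a double bond, and N4 carries a hydroxyl group. With its labels the step is `C/[C:2]([N:8]=[O:6])=[N:4]\O>>C[c:2]1[n:8][o:6][n:4]1O`.

What has to happen to reach `C[c:2]1[n:8][o:6][n:4]1O`? The drawn structures show one new bond and no broken one. N4-O6 forms, and C2, N4, O6 and N8 then make up a ring of four atoms. The methyl group stays on C2 and the hydroxyl group stays on N4.

What would one expect from the structures alone? The forecaster reasoned that closing a conjugated chain into so small a ring is the unfavourable direction. It reasoned that the product would give up the delocalisation of the open chain and would contain a weak single bond between nitrogen and oxygen. The product should therefore lie above the reactant, and the forecaster concluded that the transition state would look like the product. Turning the nitroso group toward N4 was thought to cost too little to count as a stage of its own, so the closure should pass through a single transition state. The forecaster judged that the methyl and hydroxyl groups would be spectators. The barrier was expected to be high.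

Two conventions are needed for the walk along the path. For the energies, unless something else is named, an energy here is an electronic energy at B3LYP-D3(BJ)/def2-SVP in the gas phase, and a barrier is counted from the minimum at the reactant end of the path. For the bonding, charges are IAO charges and bond orders are Wiberg bond orders in the IAO basis.

Where do N4 and O6 stand near the reactant end? In the calculation, at 22% of the stretch of the path in which the bonds change the electronic energy at B3LYP-D3(BJ)/def2-SVP in the gas phase is 28.2 kcal/mol above the minimum at the reactant end of the path, with N4-O6 at 2.12 Å (bond order 0.24).

Where is the top of the path? The answer from the path is that the transition state lies at 55% of the stretch of the path in which the bonds change. On its position: the blind forecast that the transition state would be late holds: judged by how far the bond changes have come, the transition state is late.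

How high is that top? The path itself shows a 36.5 kcal/mol barrier in electronic energy above the minimum at the reactant end of the path at B3LYP-D3(BJ)/def2-SVP in the gas phase. A single-point energy on the same geometries yields a 39.6 kcal/mol barrier in electronic energy above the minimum at the reactant end of the path at ωB97M-V/def2-TZVP//B3LYP-D3(BJ)/def2-SVP in the gas phase. As for the height, the blind forecast of 38.0 kcal/mol for the barrier in electronic energy above the minimum at the reactant end of the path at B3LYP-D3(BJ)/def2-SVP in the gas phase lies 1.5 kcal/mol over the calculated value and counts as a hit.

Does the closure pause anywhere on the way? The blind forecast that the path would run in one stage holds: along the path the bonds change in one stage.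

What remains is to look at the new ring bond close to the product end, beyond the top. There, at 98% of the stretch of the path in which the bonds change the electronic energy at B3LYP-D3(BJ)/def2-SVP in the gas phase is 28.9 kcal/mol above the minimum at the reactant end of the path, with N4-O6 at 1.56 Å (bond order 0.86).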